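`[Au+:5]<-1(<-[P:2](C(C)C)(C(C)C)C(C)C)<-[C:1](c2c([NH2:4])ccnc2-c2cc(ccc2)-c2c(cccc2C)C)#[C:3]1C`

Next to Au5 sit P2, with its isopropyl groups, and the alkyne C1-C3, whose C3 carries a methyl group and whose C1 stands on a pyridine ring. That ring holds the amino nitrogen N4 on the carbon beside the one bearing the alkyne, and a biaryl group on the carbon at the other side: `[Au+:5]<-1(<-[P:2](C(C)C)(C(C)C)C(C)C)<-[C:1](c2c([NH2:4])ccnc2-c2cc(ccc2)-c2c(cccc2C)C)#[C:3]1C>>[Au:5]([C:1]1c2c(ccnc2-c2cccc(-c3c(cccc3C)C)c2)[NH2+:4][C:3]=1C)<-[P:2](C(C)C)(C(C)C)C(C)C`.

Arrows in the drawing mark atoms through which ligands lend electrons to the metal, and arrows from neighbouring carbons stand together for one side-on hold. What happens here is the attack of an ortho heteroatom on an aryl alkyne bound to gold. At the start Au5 carries triisopropylphosphine. Structures and energies were computed with OrbMol v2, a neural network potential. The complex is a singly charged cation, taken without a counterion.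

In the drawing C3-N4 forms while Au5-C3 breaks. The new link closes a five-membered ring of C1, C3, N4 and the two pyridine carbons between them, with Au5 left on C1 and N4 carrying two hydrogens and a positive charge.

How far has N4 travelled toward C3 at the top of the barrier? Does Au5 slip toward C1 by that point, and how much of its alkyne length does C1-C3 keep? Does the hold of P2 on the gold survive the change? And what does the climb cost?

Start with the atoms that part. Au5-C3 passes from 2.31 Å through 2.71 Å at the top of the barrier to 3.02 Å. The incoming nitrogen comes next. At the top of the barrier C3-N4 is 2.23 Å, in the final form 1.52 Å. The alkyne and the gold attached to it follow. Au5-C1 passes from 2.30 Å in the starting form to 2.13 Å at the top of the barrier and to 2.08 Å in the final form. C1-C3 is 1.22 Å in the starting form, 1.26 Å at the top of the barrier and 1.33 Å in the final form. The angle Au5-C1-C3 is 75° in the starting form, 103° at the top of the barrier and 123° in the final form. The phosphine side completes the geometry. In the starting form Au5-P2 is 2.30 Å, at the top of the barrier 2.31 Å, in the final form 2.32 Å. At the top of the barrier the angle P2-Au5-C1 is 169°, in the final form 167°.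

The scale is gas-phase electronic energy, from the first minimum; electronic energies were corrected by a small network taught on like steps at ωB97M-V/def2-TZVPD. The step passes over a barrier of 23.3 kcal/mol. A single starting conformer underlies the barrier. Counted from the start, the final form is 6.8 kcal/mol higher. The final form faces a return barrier of 16.5 kcal/mol. OrbMol v2 was trained to match ωB97M-V in def2-TZVPD. Zero-point energy is left out of the electronic energies. Only this one step of the cycle was computed.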